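The same molecule, `C=C(OC)OCC(=C)C(F)(F)C(F)(F)F`, stands at the start of both paths, and the same product, `C=C(CCC(=O)OC)C(F)(F)C(F)(F)F`, stands at the end of both. With labels on the reacting atoms, the change is `CO[C:3](=[CH2:9])[O:2][CH2:5][C:6](C(F)(F)C(F)(F)F)=[CH2:1]>>CO[C:3]([CH2:9][CH2:1][C:6](C(F)(F)C(F)(F)F)=[CH2:5])=[O:2]`. What differs, then? The bonds do not: on each path C9-C1 forms and O2-C5 breaks.

A careful reader checks this against the drawing. In the starting molecule, C3 carries the methoxy group and a double bond to the methylene C9, and O2 links C3 to C5. C6 carries the pentafluoroethyl group and a double bond to the methylene C1. The atoms C9, C3, O2, C5, C6 and C1 make up a chain, with C9 and C1 at its two ends, so a ring can close. In the same step, C3-O2 rises to a double bond, C5-C6 rises to a double bond, C9-C3 drops to a single bond and C6-C1 drops to a single bond. The product has C3 as the carbonyl carbon of an ester group, C9 and C1 as a two-carbon link from C3 to C6, and C5 as a methylene end on C6. The pentafluoroethyl group stays on C6 throughout.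

At the transition state the reacting atoms form a ring of six atoms, and the paths go by the shape of that ring: one is the boat path, the other the chair path. The drawing settles the bonds and stops there. It gives no height for any barrier. So what has to be known? How far has the reaction come at each transition state? How high is each barrier? And does anything measured at the two saddle points tell them apart?

Progress needs a yardstick: bond orders are Wiberg bond orders in the IAO basis, at B3LYP-D3(BJ)/def2-SVP. Where do the saddle points lie between reactant and product? In the calculation, the transition state is early in both paths. Take the boat path on its own next: has the forming bond or the breaking bond gone further? The optimised structure answers plainly: at the boat transition state, O2-C5 and C9-C1 are about equally far along.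

Heights come next, and they need a convention. Unless something else is named, an energy here is an electronic energy at ωB97M-V/def2-TZVP on geometries from B3LYP-D3(BJ)/def2-SVP in the gas phase, and a barrier is counted from the reactant at its lowest located minimum. What do the two barriers come to? From the boat path to the chair path the barrier in electronic energy above the reactant at its lowest located minimum at ωB97M-V/def2-TZVP//B3LYP-D3(BJ)/def2-SVP in the gas phase goes down by 3.2 kcal/mol, from 26.0 kcal/mol to 22.8 kcal/mol. On these numbers, the chair path is favoured over the boat path, of the paths computed.

A sceptic keeps testing. Does the product side tell the paths apart? The reaction energy in electronic energy between the separate, relaxed molecules of the two sides at ωB97M-V/def2-TZVP//B3LYP-D3(BJ)/def2-SVP in the gas phase on the boat path, -36.5 kcal/mol, and that on the chair path, -36.5 kcal/mol, are about the same. Does the geometry of the changing bonds tell the two saddle points apart? The two paths are about the same in the C9-C1 distance, the O2-C5 distance, the share of its change in bond order that C9-C1 has made and the share of its change in bond order that O2-C5 has made, all at the transition state. One more question remains: does the gap survive a change of method? The barrier in electronic energy above the reactant at its lowest located minimum at B3LYP-D3(BJ)/def2-SVP in the gas phase on the chair path, 19.8 kcal/mol, is lower than that on the boat path, 21.4 kcal/mol.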